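`C[C:3](C)=[O+:1][O-:6].Fc1c(F)c(F)c(C[SH:5])c(F)c1F`

Which of the bonds C3-S5, O6-H5 and S5-H5 have to be made in this step, which has to be broken, and what does the calculation say about the step?

Let us take it from the drawing: `C[C:3](C)=[O+:1][O-:6].Fc1c(F)c(F)c(C[SH:5])c(F)c1F>>C[C:3](C)([O:1][OH:6])[S:5]Cc1c(F)c(F)c(F)c(F)c1F`. As drawn, from left to right, this step is an addition of the S-H bond of a single thiol molecule across a carbonyl oxide, computed in the gas phase.

Begin on the left side, with its two molecules. The carbonyl oxide is a chain of three atoms, C3, O1 and O6. C3 carries two methyl groups and is double-bonded to O1, and it bears no hydrogen. O1 has a formal positive charge and is single-bonded to O6, which has a formal negative charge. The thiol is a benzene ring with five fluorine atoms and one methylene group. That methylene carbon bears S5, and S5 bears H5.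

Now turn to the right side, where there is a single neutral molecule. C3-S5 and O6-H5 are the two new bonds, and S5-H5 breaks. H5 passes from S5 to O6. C3-O1 drops to a single bond. C3 now has four single bonds, to its two methyl carbons, to O1 and to S5. S5 has two carbon neighbours, C3 and the methylene carbon of the pentafluorobenzyl group. O1 links C3 to O6, and O6 holds the former H5, which makes a hydroperoxy group on C3. Neither O1 nor O6 has a formal charge in this molecule.

The energies are electronic, in the gas phase; the geometries come from B3LYP-D3(BJ)/def2-SVP and stay the same at both levels; a reaction energy is the difference between the separate, relaxed molecules of the two sides. The reaction energy of this step is -33.6 kcal/mol at B3LYP/def2-SVP, -43.5 kcal/mol at B3LYP-D3(BJ)/def2-SVP; that is a shift of -9.9 kcal/mol. In this class, with 92 steps counted, the same change of level shifts the reaction energy by -8.5 kcal/mol in the median, by -9.9 kcal/mol to -7.4 kcal/mol in eight of ten; among those counted, this step lies at the lower end of that span. As to a further step of the class, the class's rule gives that step's reaction energy at B3LYP-D3(BJ)/def2-SVP as the one at B3LYP/def2-SVP less 8.5 kcal/mol, give or take 1.4 kcal/mol, that span's farthest reach from its median; what the margin covers is the shift's spread among the counted steps, not the error of either level. Applied to this step, the rule turns -33.6 kcal/mol into -42.1 kcal/mol (less 8.5 kcal/mol); the value computed at B3LYP-D3(BJ)/def2-SVP is -43.5 kcal/mol; the difference, 1.4 kcal/mol, is inside the margin; without the median shift the two values lie 9.9 kcal/mol apart.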